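`C[CH:8]=[O:7].CC[CH2:6][NH2:1]`

Student: How high is the barrier when propylamine hands two hydrogens to acetaldehyde, and what does the transition state look like?

Let us begin as someone would who has only the drawings. The forecaster pictured a double hydrogen transfer through a ring of six atoms. In the forecaster's view H6 would travel like a hydride onto C8, while H1 would travel like a proton onto O7. Here are the drawings themselves: `C[CH:8]=[O:7].CC[CH2:6][NH2:1]>>[H]/[N:1]=[CH:6]/CC.C[CH2:8][OH:7]`. For names, partner A is `CC[CH2:6][NH2:1]`, which bears N1, H1, H6 and C6, and partner B is `C[CH:8]=[O:7]`, which bears O7 and C8.

What must happen can be read from the labels. H6-C6 breaks and C8-H6 forms. H1-N1 breaks and O7-H1 forms. C6-N1 rises to a double bond, and C8-O7 drops to a single bond. The six reacting atoms N1, H1, O7, C8, H6 and C6 close the ring.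

Now the reasoning toward the guesses. The forecaster reasoned that the lone pair on N1 could feed the electron deficiency growing at C6 as H6 departs. It reasoned that this push should strengthen as the nitrogen gives up H1. The forecaster thought the methyl group on C8 would dull the carbonyl carbon somewhat as a receiver of H6. Even so, the forecaster expected a costly passage, because both neutral partners would have to distort: the carbonyl carbon should pyramidalize, the amine carbon should flatten, and the heavy atoms would be forced close. On the place of the saddle point along the path, the forecaster argued that the exchange of an amine and a carbonyl for an imine and an alcohol should leave the energy almost unchanged or raise it mildly, so that the transition state should be central. The forecaster judged the transfer of H6 to be the more demanding motion and expected it to be more advanced than that of H1. H6-C6 should therefore be stretched further than H1-N1.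

Now to what the calculation gives, geometry to begin with. The ring at the saddle point has lengths of 1.27 Å for C8-H6 and 1.34 Å for O7-H1 and 1.52 Å for H6-C6 and 1.16 Å for H1-N1 at the transition state. For reference, the starting amine shows an H6-C6 distance of 1.12 Å at the reactant end of the path and an H1-N1 distance of 1.02 Å.

To ask how far each bond has changed we need a measure: by bond order is meant the Wiberg bond order in the IAO basis, by charge the IAO charge, at B3LYP-D3(BJ)/def2-SVP. On that measure, H6-C6 has covered 65% of the way to its product bond order at the transition state, and H1-N1 has covered 40% of the way to its product bond order. On the receiving side, C8-H6 has covered 63% of the way to its product bond order, and O7-H1 has covered 39% of the way to its product bond order. Over the ring as a whole, on average the four forming and breaking bonds stand at 52% of their change in bond order. Charge moves between the molecules too: partner A has given up 0.36 e of charge at the transition state.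

Then the energies, and a convention for them: the level is ωB97M-V/def2-TZVP//B3LYP-D3(BJ)/def2-SVP in the gas phase and the energies are given in electronic energy, unless something else is named; a barrier is counted from the separated molecules. For your question on the height, the calculation gives a barrier of 33.8 kcal/mol in electronic energy above the separated molecules at ωB97M-V/def2-TZVP//B3LYP-D3(BJ)/def2-SVP in the gas phase. For the balance between the two sides it gives a reaction energy of 6.6 kcal/mol in electronic energy between the separate, relaxed molecules of the two sides at ωB97M-V/def2-TZVP//B3LYP-D3(BJ)/def2-SVP in the gas phase. The calculation also prices the bending of each molecule into its shape at the saddle point: the electronic distortion energy of partner A at B3LYP-D3(BJ)/def2-SVP in the gas phase, 48.4 kcal/mol, is larger than that of partner B, 20.6 kcal/mol. Against these costs stands an electronic interaction energy of -44.4 kcal/mol between the two distorted partners at the transition state at B3LYP-D3(BJ)/def2-SVP in the gas phase.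

Now the guesses, one at a time. On the height: the blind forecast of 38.0 kcal/mol for the barrier in electronic energy above the separated molecules at ωB97M-V/def2-TZVP//B3LYP-D3(BJ)/def2-SVP in the gas phase came out 4.2 kcal/mol too high. On the place of the saddle point: the blind forecast that the transition state would be central holds: this is a central transition state. On the bond that releases H6: the blind forecast of 1.35 Å for H6-C6 at the transition state came out 0.17 Å too short. On the bond that releases H1: the forecast of 1.25 Å for H1-N1 came out 0.09 Å too long, which counts as a hit.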